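`CC[N:1]=[N+:5]=[N-:2].COC(=O)C[C:3]#[C:9]C`

Two bonds have to be made here, N1-C3 and N2-C9, and you read them straight off the reaction `CC[N:1]=[N+:5]=[N-:2].COC(=O)C[C:3]#[C:9]C>>CC[n:1]1[n:5][n:2][c:9](C)[c:3]1CC(=O)OC`. And what has to be broken? In the drawing, no link breaks. Look at the azide `CC[N:1]=[N+:5]=[N-:2]`: N1 carries the ethyl group, N5 is the middle nitrogen with the formal plus charge, and N2 is the end nitrogen with the formal minus charge. Now look at the alkyne `C[C:9]#[C:3]CC(=O)OC`: C3 carries the methylene arm with the ester group, and C9 carries the methyl group. N1-N5, N5-N2 and C3-C9 all stay as links in the product `CC[n:1]1[n:5][n:2][c:9](C)[c:3]1CC(=O)OC`, whose five-membered ring runs through N1, N5, N2, C9 and C3. As drawn, from left to right, this step is a 1,3-dipolar cycloaddition of an azide to an alkyne.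

The saddle point and the minima on both sides were optimised at B3LYP-D3(BJ)/def2-SVP, and each other level you meet today is a single point on those geometries. So what are the open questions? How high is the barrier at each level, and how far does each one stand from the geometry's own? What follows is electronic energy at B3LYP-D3(BJ)/def2-SVP in the gas phase wherever nothing else is named, with each barrier counted from the separated molecules. The starting point is a 12.5 kcal/mol barrier above the separated molecules, in electronic energy at B3LYP-D3(BJ)/def2-SVP in the gas phase.

Now change the basis set alone, and on the same geometries you get a 17.3 kcal/mol barrier above the separated molecules, in electronic energy at B3LYP-D3(BJ)/def2-TZVP//B3LYP-D3(BJ)/def2-SVP in the gas phase. What do you get with a new functional and a new basis set? Here the answer is an 18.9 kcal/mol barrier above the separated molecules, in electronic energy at M06-2X/6-311+G(d,p)//B3LYP-D3(BJ)/def2-SVP in the gas phase. Another functional on that same basis set gives an 18.9 kcal/mol barrier above the separated molecules, in electronic energy at ωB97X-D/6-311+G(d,p)//B3LYP-D3(BJ)/def2-SVP in the gas phase. Swap the basis set under that functional, and you read a 21.6 kcal/mol barrier above the separated molecules, in electronic energy at ωB97X-D/def2-TZVP//B3LYP-D3(BJ)/def2-SVP in the gas phase. The last level on those geometries yields an 18.9 kcal/mol barrier above the separated molecules, in electronic energy at ωB97M-V/def2-TZVP//B3LYP-D3(BJ)/def2-SVP in the gas phase.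

Now the reaction energies. The geometry's own level gives a -76.3 kcal/mol reaction energy between the separate, relaxed molecules of the two sides, in electronic energy at B3LYP-D3(BJ)/def2-SVP in the gas phase. The next level gives a -67.3 kcal/mol reaction energy between the separate, relaxed molecules of the two sides, in electronic energy at B3LYP-D3(BJ)/def2-TZVP//B3LYP-D3(BJ)/def2-SVP in the gas phase. Then comes a -74.3 kcal/mol reaction energy between the separate, relaxed molecules of the two sides, in electronic energy at M06-2X/6-311+G(d,p)//B3LYP-D3(BJ)/def2-SVP in the gas phase. After that you have a -76.9 kcal/mol reaction energy between the separate, relaxed molecules of the two sides, in electronic energy at ωB97X-D/6-311+G(d,p)//B3LYP-D3(BJ)/def2-SVP in the gas phase. The basis-set swap brings a -74.3 kcal/mol reaction energy between the separate, relaxed molecules of the two sides, in electronic energy at ωB97X-D/def2-TZVP//B3LYP-D3(BJ)/def2-SVP in the gas phase. The last entry is a -75.5 kcal/mol reaction energy between the separate, relaxed molecules of the two sides, in electronic energy at ωB97M-V/def2-TZVP//B3LYP-D3(BJ)/def2-SVP in the gas phase.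

So how far does each barrier stand from the geometry's own level? Take the levels in the same order. For the basis-set change, in electronic energy in the gas phase, the change from B3LYP-D3(BJ)/def2-SVP to B3LYP-D3(BJ)/def2-TZVP//B3LYP-D3(BJ)/def2-SVP raises the barrier, counted from the separated molecules, by 4.8 kcal/mol. Next, in electronic energy in the gas phase, the change from B3LYP-D3(BJ)/def2-SVP to M06-2X/6-311+G(d,p)//B3LYP-D3(BJ)/def2-SVP raises the barrier, counted from the separated molecules, by 6.4 kcal/mol. Then, in electronic energy in the gas phase, the change from B3LYP-D3(BJ)/def2-SVP to ωB97X-D/6-311+G(d,p)//B3LYP-D3(BJ)/def2-SVP raises the barrier, counted from the separated molecules, by 6.4 kcal/mol. With the basis set swapped, in electronic energy in the gas phase, the change from B3LYP-D3(BJ)/def2-SVP to ωB97X-D/def2-TZVP//B3LYP-D3(BJ)/def2-SVP raises the barrier, counted from the separated molecules, by 9.1 kcal/mol. Finally, in electronic energy in the gas phase, the change from B3LYP-D3(BJ)/def2-SVP to ωB97M-V/def2-TZVP//B3LYP-D3(BJ)/def2-SVP raises the barrier, counted from the separated molecules, by 6.4 kcal/mol.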